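`N[C:6](O)=[O:1].C[C:8](C)=[CH2:7]`

Two double bonds, one small ring to close. The forecaster thought at once of a union of two pi systems that the orbitals should disfavour. It reasoned that the barrier should therefore stand well above that of a six-electron cycloaddition. The forecaster argued that the amino and hydroxyl groups on C6 would feed their lone pairs into the carbonyl group, and that C6 would then be a poor electrophile. It reasoned that O1 would be only a middling nucleophile, so that polar help for the barrier should be missing. On the geometry, the forecaster pictured the two methyl groups on C8 as a support for positive charge there. The forecaster judged that the contact of C8 with the doubly substituted C6 would stay the longer of the two. It expected both forming distances to lie still beyond their final lengths. The forecaster concluded that the saddle point should sit midway along the path, since the product ring would cost energy and the orbitals would resist.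

Now I go through it myself, one thing at a time. I name the players: partner A is `[CH2:7]=[C:8](C)C`, which bears C7 and C8, and partner B is `N[C:6](=[O:1])O`, which bears O1 and C6. The whole step is `N[C:6](O)=[O:1].C[C:8](C)=[CH2:7]>>C[C:8]1(C)[C:6](N)(O)[O:1][CH2:7]1`. From the drawing I read what must happen. C8-C6 forms. C7-O1 forms. The product `C[C:8]1(C)[CH2:7][O:1][C:6]1(N)O` holds a ring of four atoms, three carbons and one oxygen. The alkene bond C8-C7 drops to a single bond. The carbonyl bond C6-O1 drops to a single bond. At the saddle point the four reacting atoms close a ring of four.

Geometry comes next. How long is the carbon-carbon contact? The optimised saddle point has a C8-C6 distance of 2.13 Å at the transition state. On that contact: the forecast of 2.20 Å for C8-C6 came out 0.07 Å too long, which counts as a hit. For scale I note where this bond ends, at a C8-C6 distance of 1.57 Å at the product end of the path.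

Now the carbon-oxygen contact. The same structure shows a C7-O1 distance of 1.84 Å at the transition state. The forecast of 2.00 Å for C7-O1 came out 0.16 Å too long. This bond ends at a C7-O1 distance of 1.44 Å at the product end of the path.

How far have the bonds come? I need a convention: charges are IAO charges and bond orders are Wiberg bond orders in the IAO basis, at B3LYP-D3(BJ)/def2-SVP. In the calculation I find C8-C6 with a bond order of 0.32 at the transition state and C7-O1 with a bond order of 0.43. The two old double bonds appear as C8-C7 with a bond order of 1.26 and C6-O1 with a bond order of 1.15. As shares of the whole change, C8-C6 stands at 36% of its change in bond order, and C7-O1 stands at 45% of its change in bond order. I also note that the two forming bonds have made 40% of their change in bond order on average. As to where the saddle point lies, the blind forecast that the transition state would be central holds: this is a central transition state. On the course of the path, along the path the bonds change in one stage.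

What do the frontier orbitals offer? Computed, the gap from the HOMO of partner A to the LUMO of partner B at B3LYP-D3(BJ)/def2-SVP, 7.9 eV, and the gap from the HOMO of partner B to the LUMO of partner A at B3LYP-D3(BJ)/def2-SVP, 8.0 eV, are about the same. Does charge pass between the partners? The saddle point carries a net charge of -0.01 e on partner A at the transition state and a net charge of 0.01 e on partner B at the transition state.

Now the energies. I fix the terms: unless something else is named, an energy here is an electronic energy at ωB97M-V/def2-TZVP on geometries from B3LYP-D3(BJ)/def2-SVP in the gas phase, and a barrier is counted from the complex of the two partners. What does bending cost? For the two partners, the electronic distortion energy of partner B at B3LYP-D3(BJ)/def2-SVP in the gas phase, 22.8 kcal/mol, is larger than that of partner A, 12.6 kcal/mol. Between the bent partners the calculation finds an electronic interaction energy of 29.5 kcal/mol between the two distorted partners at the transition state at B3LYP-D3(BJ)/def2-SVP in the gas phase. From another starting point and at the level of the geometry there is a barrier of 64.8 kcal/mol in electronic energy above the separated molecules at B3LYP-D3(BJ)/def2-SVP in the gas phase. Across the step the two ends are linked by a reaction energy in electronic energy between the minima at the two ends of the path at ωB97M-V/def2-TZVP//B3LYP-D3(BJ)/def2-SVP in the gas phase that comes to 18.4 kcal/mol. That leaves the climb itself, which comes out as a barrier of 71.5 kcal/mol in electronic energy above the complex of the two partners at ωB97M-V/def2-TZVP//B3LYP-D3(BJ)/def2-SVP in the gas phase. On this height, the blind forecast of 42.0 kcal/mol for the barrier in electronic energy above the complex of the two partners at ωB97M-V/def2-TZVP//B3LYP-D3(BJ)/def2-SVP in the gas phase came out 29.5 kcal/mol too low.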